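The alkene `CN(C)C(=O)[C:4](C)=[CH2:8]` carries a methyl group and a dimethylcarbamoyl group on C4, and its other alkene carbon, C8, is a methylene end. The carbonyl oxide `[CH2:3]=[O+:9][O-:2]` has a methylene carbon, C3, double-bonded to O9, which bears the formal positive charge, and O9 is singly bonded to O2, which bears the formal negative charge. The product as drawn is `CN(C)C(=O)[C@:4]1(C)[O:2][O:9][CH2:3][CH2:8]1`. The step drawn here, read from left to right, is a 1,3-dipolar cycloaddition of a carbonyl oxide to an alkene.

Two bonds form: C3-C8 joins the two methylene carbons, and O2-C4 joins the terminal oxygen of the carbonyl oxide to the substituted alkene carbon. Both drawn double bonds are gone from the product side: C3-O9 drops to a single bond, and C8-C4 drops to a single bond. The new ring has five members, running C4, O2, O9, C3, C8, with its two oxygens as neighbours. The formal charges of the carbonyl oxide are absent from the product, which is drawn as a neutral molecule. C4 now bears four different substituents, namely the methyl group, the dimethylcarbamoyl group, O2 and C8, and the product is drawn with one defined configuration at this centre.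

All energies are electronic energies in the gas phase; one set of geometries, optimised at B3LYP-D3(BJ)/def2-SVP, serves both levels; reaction energies are differences between the separate, relaxed molecules of the two sides. This step's reaction energy is -69.6 kcal/mol at B3LYP-D3(BJ)/def2-SVP and -61.3 kcal/mol at B3LYP-D3(BJ)/def2-TZVP: the reaction energy shifts by +8.3 kcal/mol. Over 241 counted steps of this class, the shift has its median at +7.1 kcal/mol; +6.5 kcal/mol to +8.1 kcal/mol holds eight of ten; among those counted, this step lies over that span. With a further step of this class in hand, add 7.1 kcal/mol to its reaction energy at B3LYP-D3(BJ)/def2-SVP to estimate the one at B3LYP-D3(BJ)/def2-TZVP, usually to within 1.0 kcal/mol, as far as that span reaches from the median; the margin tells how well the one level can stand in for the other in this class, not how accurate either is. On this step: -69.6 kcal/mol plus 7.1 kcal/mol gives -62.5 kcal/mol, where B3LYP-D3(BJ)/def2-TZVP gives -61.3 kcal/mol; the difference, 1.2 kcal/mol, is outside the margin.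

How often such an estimate holds was counted on some computed cases of the class; for further cases it may hold less often.

B3LYP-D3(BJ)/def2-TZVP puts this step's reaction energy too high: on the same geometries ωB97M-V/def2-TZVP gives -72.4 kcal/mol.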